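At the saddle point the reacting atoms form a ring of five, and the reaction as drawn shows where they come from: `C[S@@:5](=[O:6])[S:4][CH:9](C1CC1)C1CC1>>C[S:5][OH:6].C1CC1[C:9](C1CC1)=[S:4]`. As drawn, from left to right, this step is a syn elimination of a thiosulfinate over five centres, giving a thiocarbonyl compound and a sulfenic acid. The reactant, `C[S@@:5](=[O:6])[S:4][CH:9](C1CC1)C1CC1`, is a neutral molecule with no formal charge on any atom, and two sulfur atoms joined by a single bond lie at its centre. S5 carries a methyl group and a double bond to O6, and it is the stereocentre of the molecule. S4 has single bonds to S5 and to C9. C9 bears two cyclopropyl groups and one hydrogen, H9. Read along the bonds, the reacting atoms run O6, S5, S4, C9, H9, an open chain in the reactant with O6 and H9 at its two ends. H9-C9 breaks, S4-S5 breaks and H9-O6 forms. C9-S4 rises to a double bond, and S5-O6 drops to a single bond. One product is `[S:4]=[C:9](C1CC1)C1CC1`, new in its double bond between C9 and S4, with S4 now a terminal sulfur. The other is `C[S:5][OH:6]`, in which O6 now bears the former H9 and has a single bond to S5.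

Both barriers start from the reactant at its lowest located minimum; B3LYP-D3(BJ)/def2-SVP is the level of geometries, harmonic frequencies and energies alike; the gas is ideal, 1 atm, 298.15 K; in this class one molecule passes through the saddle point. A free energy of activation holds more than the electronic barrier: the changes in zero-point energy and thermal enthalpy, and the entropy change times minus the temperature. On this step a correction of -3.1 kcal/mol links the electronic barrier, 13.3 kcal/mol, to the barrier in free energy, 10.2 kcal/mol. Among 96 steps of this class the correction runs from -4.1 kcal/mol to -2.8 kcal/mol in four cases of five, with -3.2 kcal/mol as its median; the step told here lies inside that range. The electronic barrier of a further step, lowered by 3.2 kcal/mol, estimates the barrier in free energy; the margin, 0.9 kcal/mol, was enough for at least four in five counted steps. On this step the rule predicts 10.1 kcal/mol, the calculation finds 10.2 kcal/mol, 0.1 kcal/mol away, inside the margin. The def2-SVP basis is too small for the bonds of oxidised sulfur. B3LYP-D3(BJ)/def2-SVP puts this step's electronic barrier too low: on the same geometries ωB97M-V/def2-TZVP gives 27.3 kcal/mol.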